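In the reactant `COC(OC)[C:8]1=[C:7](C)[C@H:5]2CC[C@@H:9]1[C:3]2=[O:1]`, the carbonyl carbon C3 forms a one-atom bridge between the bridgehead carbons C5 and C9, each of which carries one hydrogen. C5 is bonded to C7, which bears a methyl group, and C9 is bonded to C8, which bears the dimethoxymethyl group. C7 and C8 share the ring double bond, and two methylene groups link C5 and C9 on the other side. The two sides of the bridge therefore carry different groups next to the reacting atoms. The step as drawn is `COC(OC)[C:8]1=[C:7](C)[C@H:5]2CC[C@@H:9]1[C:3]2=[O:1]>>COC(OC)[C:8]1=[CH:9]CC[CH:5]=[C:7]1C.[C-:3]#[O+:1]`. The step drawn here, read from left to right, is a cheletropic loss of carbon monoxide from a cyclic ketone to a diene. C5-C3 and C9-C3 break, and C3 departs with O1 as carbon monoxide. C3-O1 rises to a triple bond, and C5-C7 and C8-C9 rise to double bonds, while C7-C8 drops to a single bond, which leaves a six-membered ring with two double bonds. Do the two bonds to C3 stretch in one event or one after the other? With different groups on the two sides, does one of them run ahead? Where on the path does the saddle point lie, and how high is it?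

Charges are IAO charges and bond orders are Wiberg bond orders in the IAO basis, at B3LYP-D3(BJ)/def2-SVP. Along the path the bonds change in one stage, and along the path C5-C3 and C9-C3 change together. The optimised reactant has C5-C3 measuring 1.55 Å at the reactant end of the path and C9-C3 measuring 1.54 Å. Next comes 2.11 Å for C5-C3 and 2.12 Å for C9-C3 at the transition state. The bond order of C5-C3 at the transition state, 0.39, and that of C9-C3, 0.39, are about the same, and the two breaking bonds have made 58% of their change in bond order on average at the transition state. At the transition state, C5-C3 and C9-C3 are about equally far along, and the saddle point is central. Within the ring, the saddle point has a bond order of 1.37 for C5-C7 at the transition state, a bond order of 1.37 for C8-C9 and a bond order of 1.35 for C7-C8. The departing fragment has a bond order of 2.21 for C3-O1. What happens to the charge on the departing carbon? The calculation has C3 with a charge of 0.40 e at the reactant end of the path and C3 with a charge of 0.18 e at the transition state.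

That leaves the energy of the step. The setting, unless another is named: electronic energy, ωB97M-V/def2-TZVP//B3LYP-D3(BJ)/def2-SVP, the gas phase, with a barrier measured from the reactant at its lowest located minimum. The calculation gives a 40.1 kcal/mol barrier at ωB97M-V/def2-TZVP//B3LYP-D3(BJ)/def2-SVP in the gas phase, in electronic energy, above the reactant at its lowest located minimum. The step ends at a 9.4 kcal/mol reaction energy at ωB97M-V/def2-TZVP//B3LYP-D3(BJ)/def2-SVP in the gas phase, in electronic energy, between the separate, relaxed molecules of the two sides.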